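I start with what is drawn: `Br[C:8]([CH:6]=[CH2:5])=[CH2:9].c1ccc(CC[CH:4]=[O:2])cc1>>Br[C:8]1=[CH:6][CH2:5][O:2][C@H:4](CCc2ccccc2)[CH2:9]1`. Bromine sits on C8. C8 stands next to both C6 and C9. C5 and C9 are the two methylene ends. C4 is the aldehyde carbon, double-bonded to O2. It carries a two-carbon chain that ends in a phenyl ring.

As drawn, from left to right, this step is a hetero-Diels-Alder reaction of a diene with a heterodienophile.

I commit to the bonds. C9-C4 forms. C5-O2 forms. C8-C6 rises to a double bond. C9-C8 drops to a single bond. C6-C5 drops to a single bond. C4-O2 drops to a single bond. The product as drawn has a six-membered ring, with bromine on C8.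

How high is the climb? The forecaster reasoned that the carbonyl would stay unactivated with no acid or catalyst around. The forecaster expected a sluggish closure, since the carbonyl pi bond should be strong and poorly matched in energy with the diene. The forecaster expected a barrier above that of an all-carbon cycloaddition.

And the energy of the whole step? The forecaster reasoned that two pi bonds would be traded for two sigma bonds. The forecaster expected the lost carbonyl pi bond to make the step less exothermic than a hydrocarbon cycloaddition, but it also expected the new sigma bonds and the ring to leave the step clearly downhill.

Now I need a convention. What follows is electronic energy at ωB97M-V/def2-TZVP on geometries from B3LYP-D3(BJ)/def2-SVP in the gas phase, with each barrier counted from the separated molecules, wherever nothing else is named. The transition state computed for this step is the exo one.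

I take the saddle point first. The calculation places it at a barrier of 26.9 kcal/mol above the separated molecules, in electronic energy at ωB97M-V/def2-TZVP//B3LYP-D3(BJ)/def2-SVP in the gas phase. On the climb, the blind forecast of 30.0 kcal/mol for the barrier in electronic energy above the separated molecules at ωB97M-V/def2-TZVP//B3LYP-D3(BJ)/def2-SVP in the gas phase lies 3.1 kcal/mol over the calculated value.

Next I keep the geometries and change the method. The barrier in electronic energy above the separated molecules in the gas phase, always with the saddle point and the minima on both sides as optimised at B3LYP-D3(BJ)/def2-SVP, comes to 21.2 kcal/mol at B3LYP-D3(BJ)/def2-SVP, 19.8 kcal/mol at PBE0-D3(BJ)/def2-SVP, 21.9 kcal/mol at PBE0-D3(BJ)/def2-TZVP and 26.9 kcal/mol at ωB97M-V/def2-TZVP.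

I check the shifts one at a time. With B3LYP-D3(BJ)/def2-SVP as the reference, PBE0-D3(BJ)/def2-SVP//B3LYP-D3(BJ)/def2-SVP gives a barrier, counted from the separated molecules, that is 1.4 kcal/mol lower, in electronic energy in the gas phase. Then I go to the other basis set. With B3LYP-D3(BJ)/def2-SVP as the reference, PBE0-D3(BJ)/def2-TZVP//B3LYP-D3(BJ)/def2-SVP moves the barrier, counted from the separated molecules, by no more than 0.7 kcal/mol, in electronic energy in the gas phase: the two values count as about the same.

Now I go to where the step leads. The path ends with a reaction energy of -23.3 kcal/mol between the minima at the two ends of the path, in electronic energy at ωB97M-V/def2-TZVP//B3LYP-D3(BJ)/def2-SVP in the gas phase. The geometry's own level gives a reaction energy of -21.3 kcal/mol between the minima at the two ends of the path, in electronic energy at B3LYP-D3(BJ)/def2-SVP in the gas phase. The separated species show a reaction energy of -30.0 kcal/mol between the separate, relaxed molecules of the two sides, in electronic energy at ωB97M-V/def2-TZVP//B3LYP-D3(BJ)/def2-SVP in the gas phase. The blind forecast of -17.0 kcal/mol for the reaction energy in electronic energy between the separate, relaxed molecules of the two sides at ωB97M-V/def2-TZVP//B3LYP-D3(BJ)/def2-SVP in the gas phase lies 13.0 kcal/mol over the calculated value.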